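On seeing the two structures, the forecaster thought of a carbon group walking across a three-carbon unit. Have a look yourself. The reactant is `[H]/N=[CH:6]/[C:1](=C)[C:7](C)=[C:2](C)C` and the product is `[H]/N=[CH:6]/[C:2](C)(C)[C:7](C)=[C:1]=C`. C6 is the carbon that carries the imine nitrogen. In the reactant it is bonded to C1, and C1 is joined through C7 to C2, which bears two methyl groups. In the product C6 stands on C2. What has to happen, then? C1-C6 breaks and C2-C6 forms. The drawn double bond between C7 and C2 becomes a single one, and the drawn single bond between C7 and C1 becomes a double one, so that C1 ends up as the middle carbon of an allene.

The forecaster reasoned that a thermal shift of this sort should be intrinsically difficult. It reasoned that the easily reached route should be disfavoured by orbital symmetry, so that C6 would be only weakly bound to both ends of the three-carbon unit at the saddle point. The forecaster thought that the imine group would help somewhat by spreading developing radical character or partial charge from C6 onto nitrogen. It reasoned that the two methyl groups would support radical character at C2. The forecaster concluded that the barrier should nevertheless be high. Both partial bonds were expected to be long. The forecaster argued that the product should lie above the reactant in energy, so that the transition state would be late. It reasoned that the forming bond should therefore already be somewhat shorter than the breaking one.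

Now to the computed path, and you may start with the geometry. The path runs in one stage, and the reacting atoms C1, C7, C2 and C6 form a ring of four atoms at the saddle point. How long is the new bond there? The optimised saddle point has C2-C6 measuring 1.90 Å at the transition state. The forecast of 2.10 Å for C2-C6 was 0.20 Å too long. And the bond that is being given up? The same structure has C1-C6 measuring 1.87 Å. On this second distance, the forecast of 2.25 Å for C1-C6 was 0.38 Å too long.

How high is the climb? You need a convention before any energy is named: the level is ωB97M-V/def2-TZVP//B3LYP-D3(BJ)/def2-SVP in the gas phase and the energies are given in electronic energy, unless something else is named; a barrier is counted from the minimum at the reactant end of the path. The other functionals come in for comparison, with a barrier of 85.7 kcal/mol in electronic energy above the minimum at the reactant end of the path at B3LYP-D3(BJ)/def2-SVP in the gas phase and then a barrier of 82.6 kcal/mol in electronic energy above the minimum at the reactant end of the path at M06-2X/def2-TZVP//B3LYP-D3(BJ)/def2-SVP in the gas phase. At the reference level the calculation finds a barrier of 84.7 kcal/mol in electronic energy above the minimum at the reactant end of the path at ωB97M-V/def2-TZVP//B3LYP-D3(BJ)/def2-SVP in the gas phase. As for the height, the blind forecast of 42.0 kcal/mol for the barrier in electronic energy above the minimum at the reactant end of the path at ωB97M-V/def2-TZVP//B3LYP-D3(BJ)/def2-SVP in the gas phase was 42.7 kcal/mol too low.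

Where on the path does the saddle point stand? A word on terms: by bond order is meant the Wiberg bond order in the IAO basis, by charge the IAO charge, at B3LYP-D3(BJ)/def2-SVP. In these terms, C2-C6 stands at 46% of its change in bond order at the transition state, and C1-C6 stands at 58% of its change in bond order. Over the pair, the two forming and breaking bonds have made 52% of their change in bond order on average. Regarding the position, the blind forecast that the transition state would be late does not hold: the transition state is central.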